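`C/C=[CH:1]\[NH:5][CH:7]=[O:8]`

What barrier does this step have, and where does it stand among the steps of its class? On N5 sit one hydrogen, the formyl group through C7 and the propenyl group through C1: `C/C=[CH:1]\[NH:5][CH:7]=[O:8]>>[H]/[N:5]=[CH:7]/[O:8]/[CH:1]=C\C`. In this step, as in every member of its class, a carbon-oxygen bond forms, a carbon-nitrogen bond breaks, a carbon-nitrogen single bond becomes a double bond and a carbon-oxygen double bond becomes a single bond; the members are steps that start from one molecule, all from two public data sets and recomputed here. Membership goes by the changing bonds and by which of them share an atom, not by what else the molecule bears; the largest member has 10 non-hydrogen atoms. The reactant is a formamide whose nitrogen N5 joins the carbonyl carbon C7 to the alkene carbon C1. C7 carries one hydrogen and its double bond to O8. C1 carries one hydrogen and a double bond to a carbon that bears the methyl group. The propenyl group passes from nitrogen to oxygen within the molecule: C1-O8 forms and C1-N5 breaks. C7-N5 rises to a double bond and C7-O8 drops to a single bond. At the saddle point C1, O8, C7 and N5 form a ring of four atoms. The product is an imidate: C1 now bears O8 in place of N5, O8 links C1 to C7, and N5 bears one hydrogen and its double bond to C7. Both barriers are electronic energies in the gas phase, counted from the minimum at the reactant end of the path, on geometries from B3LYP-D3(BJ)/def2-SVP. This step's barrier reads 67.4 kcal/mol at B3LYP-D3(BJ)/def2-SVP and 65.2 kcal/mol at ωB97M-V/def2-TZVP, a move by -2.2 kcal/mol. The class's own record, 122 steps computed alike: a median move of -1.3 kcal/mol, eight of ten from -2.6 kcal/mol to +2.0 kcal/mol: this step lies inside that span. A median move of -1.3 kcal/mol is less than the scatter around it: the allowance counts for more than the median; for a next step computed alike expect the barrier at ωB97M-V/def2-TZVP within 3.3 kcal/mol of its barrier at B3LYP-D3(BJ)/def2-SVP plus the class's median: in the class itself that held for eight of ten or more of the steps. This step's own two misses: 2.2 kcal/mol with nothing added, 0.9 kcal/mol with the median added (66.1 kcal/mol against 65.2 kcal/mol); the second is within the allowance. This step is one of the 122 steps counted.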